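The reaction as drawn is `C[C@H:9]1[CH:5]=[C:2](c2ncco2)[CH2:7][S:3]1(=O)=O>>C/[CH:9]=[CH:5]\[C:2](c1ncco1)=[CH2:7].O=[S:3]=O`: in the reactant, S3 carries two doubly bonded oxygens, C9 next to it carries a methyl group and one hydrogen, and C2 carries an oxazole ring, joined through the oxazole carbon that lies between the nitrogen and the oxygen of that ring. As drawn, from left to right, this step is a cheletropic loss of sulfur dioxide from a 3-sulfolene to a diene.

The reactant `C[C@H:9]1[CH:5]=[C:2](c2ncco2)[CH2:7][S:3]1(=O)=O` has a ring of five atoms, which run S3, C9, C5, C2, C7 and back to S3. C5 bears one hydrogen and is doubly bonded to C2, and C7 is a methylene group bonded to C2 and S3. C9 is a stereocentre, drawn with a defined configuration. S3 thus has two carbon neighbours, C9 and C7, which stand on either side of the ring double bond.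

Two bonds break, C9-S3 and C7-S3. They share the sulfur atom, so S3 leaves with its two oxygens as `O=S=O`. C9-C5 rises to a double bond, C2-C7 rises to a double bond, and C5-C2 drops to a single bond. No bond to hydrogen changes, and the oxazole ring and the methyl group keep all their bonds. The new molecule `[CH2:7]=[C:2](/[CH:5]=[CH:9]\C)c1ncco1` is an open chain with two double bonds joined by C5-C2: C9 now bears the methyl group and its hydrogen, C5 its hydrogen, C2 the oxazole ring, and C7 ends the chain with two hydrogens. The methyl group and C2 are drawn on the same side of C9-C5, and the stereocentre at C9 is gone.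

Barriers from the reactant at its lowest located minimum, in electronic energy, in the gas phase, on geometries optimised at B3LYP-D3(BJ)/def2-SVP. -0.3 kcal/mol: by so much this step's barrier moves from B3LYP/def2-SVP, 23.9 kcal/mol, to B3LYP-D3(BJ)/def2-SVP, 23.6 kcal/mol. For that change the class's median is 0.0 kcal/mol over 477 steps computed alike; eight of ten lie between -1.0 kcal/mol and +1.1 kcal/mol; this step lies inside that span. A small median move, 0.0 kcal/mol: on a next step of this class computed alike allow for 1.1 kcal/mol around the barrier at B3LYP/def2-SVP with the median added: so near the sum came to the barrier at B3LYP-D3(BJ)/def2-SVP in eight of ten or more of these steps. For this step too the sum came within the allowance: 23.9 kcal/mol, 0.3 kcal/mol from its barrier at B3LYP-D3(BJ)/def2-SVP. B3LYP-D3(BJ)/def2-SVP puts this step's barrier too low: on the same geometries ωB97M-V/def2-TZVP gives 38.7 kcal/mol.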